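Question: in `C[C:7](C[NH:6][C:3]#N)=[O:2]>>C[C:7]1([O:2][C:3]#N)C[NH:6]1`, is the amine nitrogen between the methylene group and the cyano group most positive at the transition state of the three places along the path?

Answer. The reactant `C[C:7](C[NH:6][C:3]#N)=[O:2]` is a methyl ketone whose methylene carbon bears a cyanamide group; the product `C[C:7]1([O:2][C:3]#N)C[NH:6]1` is a three-membered ring of two carbons and one nitrogen with a methyl group and a cyanate group on one ring carbon. N6-C7 forms, C3-O2 forms, N6-C3 breaks.

In e, and in the order reactant end of the path, transition state, product end, the labelled atoms bear these IAO charges, at B3LYP-D3(BJ)/def2-SVP: C7 0.39, 0.36, 0.31; O2 -0.39, -0.45, -0.29; C3 0.19, 0.22, 0.30; N6 -0.34, -0.21, -0.40.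

N6 is the nitrogen that bears the hydrogen, joined in the reactant to the methylene carbon and to the cyano carbon C3, and N6 is more positive at the transition state than at either end of the path: by 0.13 e than at the reactant end, by 0.19 e than at the product end.

Once more in the order reactant end of the path, transition state, product end, the bonds that change have these Wiberg orders (IAO basis, at B3LYP-D3(BJ)/def2-SVP): N6-C7 0.02, 0.77, 1.02; C3-O2 0.00, 0.62, 1.17; N6-C3 1.20, 0.76, 0.01; C7-O2 1.89, 1.07, 0.84.

N6-C7 joins the amine nitrogen to the carbonyl carbon and closes the small ring of the product, while N6-C3 is the link of that nitrogen to the cyano group. In the calculation, of the bonds that form or break, N6-C7, which forms, has come furthest at the transition state, 75% of its change in bond order, and N6-C3, which breaks, least, 37%.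

C3-O2 ties the cyano carbon to the former carbonyl oxygen. In the mode that belongs to the single imaginary frequency of 544i cm-1 at the transition state, C3-O2 has the largest share of the stretching of the three forming and breaking bonds: 48%.

Added up over the changing bonds that end at one atom, the Wiberg orders at the reactant end of the path, at the transition state and at the product end come to: N6 (N6-C7 and N6-C3): 1.22, 1.53, 1.03, highest at the transition state.

Highest at the transition state, by 0.10 or more against both ends, in 97, neither highest nor lowest by that much in 2, lowest in 1: that is how the sum of the orders of an atom's changing bonds stands in every 100 labelled nitrogen and oxygen atoms, in the steps computed for this set as this one was, that have two or more such bonds and are more positive at the transition state than at either end of the path; N6 is among the 97 with the highest sum at the transition state.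

The reacting atoms C7, O2, C3 and N6 form a ring of four atoms at the transition state, and passing through it costs, by the calculation, a barrier of 74.7 kcal/mol in electronic energy above the minimum at the reactant end of the path at ωB97M-V/def2-TZVP//B3LYP-D3(BJ)/def2-SVP in the gas phase.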